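Let us begin with what sits around the reacting atoms in `O=c1ccc(c[c:4]c1N(C[CH:9]=[CH2:8])C(=O)C(OCC)=O)Cl>>C(C)OC(=O)C(N1C[C@H:9]([c:4]2cc(Cl)ccc(=O)c12)[CH2:8])=O`. In the reactant the unpaired electron is drawn on C4, a carbon of a seven-membered ring. The ring neighbour of C4 carries the nitrogen, and the next ring atom is a carbonyl carbon. A chlorine sits on the ring, two bonds from C4. The nitrogen bears an oxalyl group capped by an ethyl ester, and it also bears the allyl group, where C9 is the internal alkene carbon and C8 the methylene end.

What happens here is a closure of a five-membered ring by an aryl radical onto an allyl group. C9-C4 forms, and C8-C9 turns into a single bond. In the product we draw the unpaired electron on C8.

What should we look for? The forecaster reasoned that this radical should be very reactive because the unpaired electron would sit in an orbital with substantial s character. Trading an alkene pi bond for a carbon-carbon sigma bond should be strongly exothermic. The forecaster concluded that the transition state should be early and that the forming bond should remain long. Reaching the attack geometry would need some rotation about the bonds to nitrogen, and that would add a little to the barrier.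

Now the transition state, and the forming bond. The optimised structure has C9-C4 of length 2.40 Å in the transition structure. The guess of 2.32 Å for C9-C4 is 0.08 Å shorter than the calculated value. The new bond in the product shows C9-C4 of length 1.53 Å in the path's last minimum. For the alkene bond of the allyl group we write down C8-C9 measuring 1.32 Å at the path's reactant end, C8-C9 measuring 1.34 Å at the saddle and C8-C9 measuring 1.49 Å at the path's product end.

How large is the barrier? Here the scale is gas-phase electronic energy, from the minimum on the reactant side. Behind both energies and geometries stands a neural network potential named OrbMol v2. The calculation gives a 3.3 kcal/mol barrier. The blind forecast of 5.5 kcal/mol for the barrier lies 2.2 kcal/mol over the calculated value. For the step as a whole we put on the board a reaction energy that comes to -30.2 kcal/mol between the two end minima. One initial conformer lies behind the barrier. The potential was fitted to ωB97M-V with def2-TZVPD.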